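`CC(=O)C[c:2]1[n:4][n:9][n:8](C)[n:3]1`

The bonds that have to be broken here are C2-N4 and N8-N9, in the reaction `CC(=O)C[c:2]1[n:4][n:9][n:8](C)[n:3]1>>CC(=O)C[C:2]#[N+:3][N-:8]C.[N:4]#[N:9]`. As drawn, from left to right, this step is a loss of dinitrogen from a 2,5-disubstituted tetrazole to a nitrile imine.

What is the starting molecule? It is `CC(=O)C[c:2]1[n:4][n:9][n:8](C)[n:3]1`, a neutral five-membered ring of one carbon and four nitrogens. Going round the ring from C2, one meets N4, N9, N8 and N3, and N3 is bonded to C2 again. N3 and N4 are therefore the two ring neighbours of C2, and N8 stands between N9 and N3.

What do the reacting atoms bear? C2 is the one ring carbon. Outside the ring it bears a methylene group, and that methylene is bonded to the carbonyl carbon of an acetyl group. N8 bears a methyl group. N3, N4 and N9 bear no substituent at all.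

Which bonds break? There are two, C2-N4 and N8-N9, and both are bonds of the ring. No bond forms between atoms that are apart in the reactant. Cutting the ring at these two places gives two fragments: one holds N4 and N9, the other holds C2, N3 and N8.

What becomes of the smaller fragment? N4 and N9 are neighbours in the ring, and they stay bonded to each other. They come away as `[N:4]#[N:9]`, dinitrogen, a neutral molecule that bears no group. N9-N4 is a ring bond in the reactant and a triple bond in the product.

What becomes of the larger fragment? It opens to the chain `C[N-:8][N+:3]#[C:2]CC(C)=O`, the nitrile imine, in which the atoms run C2, N3, N8. C2-N3 is a ring bond in the reactant and is drawn as a triple bond in the product. N3 carries a formal positive charge and N8 a formal negative charge, so the chain is neutral overall. N8 keeps its methyl group. C2 keeps its methylene group, and the acetyl group on that methylene is drawn the same on both sides of the reaction.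

A bond's progress is the share made of its change in Wiberg bond order from end to end of the path; the energies, electronic, in the gas phase, at B3LYP-D3(BJ)/def2-SVP, count from the minimum at the reactant end of the path. This step's barrier is 44.2 kcal/mol and its reaction energy +24.5 kcal/mol. At the saddle point C2-N4 measures 1.81 Å (bond order 0.52) and N8-N9 measures 2.15 Å (bond order 0.34).

On the mean the two breaking bonds have come 68% of their way at the saddle point; the 74 steps of its class computed alike show a median of 68%, eight of ten between 67% and 71%: this step lies at that median. Halved at the median of their reaction energies, +20.4 kcal/mol, these steps show a median of 68% at the saddle points of the less uphill half and of 69% in the other half: in this class the two halves do not part clearly; this step is of the more uphill half. The 87 classes computed alike, cut in three by their median reaction energies: in the most downhill third (-107.9 kcal/mol to -31.5 kcal/mol) the classes' saddle points lie at a median of 27%, in the middle third at 39%, in the third at the uphill end (-9.5 kcal/mol to +39.7 kcal/mol) at 51%; this step's class, at +20.4 kcal/mol, is of the last third; for related steps textbooks know this direction, the more downhill the earlier the saddle point, as the Hammond postulate.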